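Let me start with the drawing. The step is `C[C:5]1(C)[CH2:8][N:7](c2ccoc2)[C:1]1=O>>C[C:5](C)=[CH2:8].O=[C:1]=[N:7]c1ccoc1`. The starting molecule has a four-membered ring. Its atoms are C1, C5, C8 and N7. C1 is the carbonyl carbon, and it sits between N7 and C5. N7 carries a furan ring. C5 carries two methyl groups. C8 is a methylene, and it links C5 to N7.

What has to change? C5-C1 breaks. C8-N7 breaks. C5-C8 rises to a double bond, and the two methyl groups stay on C5. N7-C1 rises to a double bond, and the furan ring stays on N7. C1 keeps its oxygen. So one side of the ring leaves as `C=C(C)C`, and the other leaves as `O=C=Nc1ccoc1`.

As drawn, from left to right, this step is a [2+2] cycloreversion of a beta-lactam to an alkene and an isocyanate.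

I have the bonds. Now I need the energies. The saddle point and the minima on both sides were optimised at B3LYP-D3(BJ)/def2-SVP. Every other level here is a single point on those geometries. How high is the saddle point at each level? How many kcal/mol separate the levels? And what does the reaction energy come to at each of them? I take these in turn and stay with one order of levels throughout.

One convention comes before any number: unless the sentence names something else, read every energy as electronic energy at B3LYP-D3(BJ)/def2-SVP in the gas phase and every barrier as measured from the reactant at its lowest located minimum. I begin with the geometry's own level, where the step has a 53.0 kcal/mol barrier above the reactant at its lowest located minimum, in electronic energy at B3LYP-D3(BJ)/def2-SVP in the gas phase. Next I change the basis set. The calculation then finds a 49.5 kcal/mol barrier above the reactant at its lowest located minimum, in electronic energy at B3LYP-D3(BJ)/def2-TZVP//B3LYP-D3(BJ)/def2-SVP in the gas phase. Now I change the functional as well, and the step carries a 58.1 kcal/mol barrier above the reactant at its lowest located minimum, in electronic energy at ωB97X-D/def2-TZVP//B3LYP-D3(BJ)/def2-SVP in the gas phase.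

Now the other end of the path, with the alkene and the isocyanate apart. I go through the levels in the same order. The step begins with a reaction energy that comes to 18.2 kcal/mol between the separate, relaxed molecules of the two sides, in electronic energy at B3LYP-D3(BJ)/def2-SVP in the gas phase. At the next level it has a reaction energy that comes to 11.5 kcal/mol between the separate, relaxed molecules of the two sides, in electronic energy at B3LYP-D3(BJ)/def2-TZVP//B3LYP-D3(BJ)/def2-SVP in the gas phase. The third level brings a reaction energy that comes to 18.0 kcal/mol between the separate, relaxed molecules of the two sides, in electronic energy at ωB97X-D/def2-TZVP//B3LYP-D3(BJ)/def2-SVP in the gas phase.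

Back to the saddle point, with each level set against the geometry's own. I take the basis set change again: in electronic energy in the gas phase, the change from B3LYP-D3(BJ)/def2-SVP to B3LYP-D3(BJ)/def2-TZVP//B3LYP-D3(BJ)/def2-SVP lowers the barrier, counted from the reactant at its lowest located minimum, by 3.5 kcal/mol. Then I take the third level: in electronic energy in the gas phase, the change from B3LYP-D3(BJ)/def2-SVP to ωB97X-D/def2-TZVP//B3LYP-D3(BJ)/def2-SVP raises the barrier, counted from the reactant at its lowest located minimum, by 5.1 kcal/mol.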